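`C[C:5]1=[O+:4][N:2]=C([O-])NC1`

One bond has to be made: C5-N2 forms. Three bonds stay but change their character: C5-O4 drops to a single bond, as does the double bond from N2 to its neighbouring ring carbon, and the bond from that carbon to the exocyclic oxygen rises to a double bond. What do the drawn structures show of this? The reactant is `C[C:5]1=[O+:4][N:2]=C([O-])NC1`, a six-membered ring in which O4 carries a formal positive charge and sits between C5 and N2, while an exocyclic oxygen carries the negative charge. The product is `C[C:5]12CNC(=O)[N:2]1[O:4]2`, where both formal charges are gone, the exocyclic oxygen has become a carbonyl oxygen, and C5, N2 and O4 are now all joined to one another. At the saddle point the reacting atoms form a ring of three atoms.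

What has to be known next? How high is the climb to that saddle point, and how much does the answer depend on the level that is asked? Any number needs its convention beforehand: unless something else is named, an energy here is an electronic energy at B3LYP-D3(BJ)/def2-SVP in the gas phase, and a barrier is counted from the minimum at the reactant end of the path. The saddle point and the minima on both sides of it were optimised at B3LYP-D3(BJ)/def2-SVP, and every other level is a single point on those structures.

At the geometry's own level the calculation finds a barrier in electronic energy above the minimum at the reactant end of the path at B3LYP-D3(BJ)/def2-SVP in the gas phase that comes to 16.5 kcal/mol. Where does the path end? The same level yields a reaction energy of -21.5 kcal/mol in electronic energy between the minima at the two ends of the path at B3LYP-D3(BJ)/def2-SVP in the gas phase.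

What is left when the dispersion term is taken away? The step then has a barrier in electronic energy above the minimum at the reactant end of the path at B3LYP/def2-SVP//B3LYP-D3(BJ)/def2-SVP in the gas phase that comes to 16.7 kcal/mol. Set against the geometry's own level, at B3LYP-D3(BJ)/def2-SVP, in electronic energy, the D3(BJ) dispersion term moves the barrier, counted from the minimum at the reactant end of the path, by 0.2 kcal/mol, which counts as about the same. For the two ends of the path, this level returns a reaction energy of -21.6 kcal/mol in electronic energy between the minima at the two ends of the path at B3LYP/def2-SVP//B3LYP-D3(BJ)/def2-SVP in the gas phase.

And what does the third level say? On the same structures it comes out with a barrier in electronic energy above the minimum at the reactant end of the path at M06-2X/def2-TZVP//B3LYP-D3(BJ)/def2-SVP in the gas phase that comes to 15.8 kcal/mol. Its answer for the ends of the path is a reaction energy of -28.6 kcal/mol in electronic energy between the minima at the two ends of the path at M06-2X/def2-TZVP//B3LYP-D3(BJ)/def2-SVP in the gas phase. How much has the barrier moved against the starting level? As computed, going from B3LYP-D3(BJ)/def2-SVP to M06-2X/def2-TZVP//B3LYP-D3(BJ)/def2-SVP, in electronic energy in the gas phase, moves the barrier, counted from the minimum at the reactant end of the path, by 0.7 kcal/mol, which counts as about the same.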